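Notes to self on the cycloaddition `FC(F)(F)[C:3]#[N+:2][O-:5].C[C:1](C)=[CH:9]Cl>>C[C:1]1(C)[C:3](C(F)(F)F)=[N:2][O:5][C@@H:9]1Cl`.

Start with what sits where. In `FC(F)(F)[C:3]#[N+:2][O-:5]` the three reacting atoms stand in a row: C3, then N2 with the formal positive charge, then O5 with the formal negative charge. C3 carries the trifluoromethyl group and nothing else. In `C[C:1](C)=[CH:9]Cl` the double bond joins C1 and C9. C1 carries two methyl groups and no hydrogen. C9 carries one hydrogen and the chlorine. The two alkene ends are therefore quite different in what hangs on them.

The product `C[C:1]1(C)[C:3](C(F)(F)F)=[N:2][O:5][C@@H:9]1Cl` is a ring of five atoms as drawn. In it the carbon with the two methyl groups is joined to the carbon with the trifluoromethyl group, and the oxygen is joined to the carbon with the chlorine, which becomes a stereocentre.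

Bond bookkeeping from the drawings. C3-C1 forms. O5-C9 forms. C3-N2 drops from a triple to a double bond, and C1-C9 drops to a single bond. The formal charges on N2 and O5 are gone in the product. At the saddle point the reacting atoms form a ring of five atoms.

Questions to carry along the path. Do the two new bonds change together or one after the other? Where on the path does the transition state lie? How high is the barrier?

Conventions, said once: what follows is electronic energy at B3LYP-D3(BJ)/def2-SVP in the gas phase wherever nothing else is named, with each barrier counted from the complex of the two partners; and by bond order is meant the Wiberg bond order in the IAO basis.

Now walk the path from the reactant end, watching the two gaps that have to close, the carbon-carbon one and the oxygen-carbon one. The starting picture: 2% into the stretch of the path in which the bonds change, the electronic energy at B3LYP-D3(BJ)/def2-SVP in the gas phase stands at 11.2 kcal/mol above the complex of the two partners; C3-C1 is 2.52 Å long (bond order 0.06), O5-C9 is 2.66 Å long (0.05).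

Next thing to look for is the top of the energy profile. On location, the transition state comes at 27% of the stretch of the path in which the bonds change. The height of that top comes out as a barrier of 16.9 kcal/mol in electronic energy above the complex of the two partners at B3LYP-D3(BJ)/def2-SVP in the gas phase. A single-point energy on the same geometries yields a barrier of 20.2 kcal/mol in electronic energy above the complex of the two partners at ωB97M-V/def2-TZVP//B3LYP-D3(BJ)/def2-SVP in the gas phase.

Then the question of sequence for the two new bonds. Along the path C3-C1 changes before O5-C9. To pin that down with positions, C3-C1 reaches half of its change at 38% of the stretch of the path in which the bonds change, while O5-C9 reaches half of its change at 56% of that stretch.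

Is there any pause between the two closures? In the computed profile, along the path the bonds change in one stage.

What remains is the product end, where the thing to check is the two new ring bonds and the energy of the closed ring: 99% into the stretch of the path in which the bonds change, the electronic energy at B3LYP-D3(BJ)/def2-SVP in the gas phase stands at 34.3 kcal/mol below the complex of the two partners; C3-C1 is 1.55 Å long (bond order 0.95), O5-C9 is 1.55 Å long (0.88).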